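I start with the drawing: `COC(=O)[N:2]=[N+:9]=[N-:6].CO[C:4]#[C:1]C>>COC(=O)[n:2]1[n:9][n:6][c:4](OC)[c:1]1C`. The ester group sits on N2. N6 is the open end of the azide, and N9 stands between them. The methoxy group sits on C4, and the methyl group sits on C1. Two bonds must form: N2-C1 and N6-C4. That closes a five-membered ring through N2, N9, N6, C4 and C1. As drawn, from left to right, this step is a 1,3-dipolar cycloaddition of an azide to an alkyne.

What should the barrier be? The forecaster reasoned that the methoxy group would push density onto C1. It thought the ester group would pull density out of the azide. The forecaster judged this orientation the less natural one for that polarization. It expected this to cost some barrier. It reasoned that the activated azide and the electron-rich alkyne would keep that cost in check. For the reaction energy, the forecaster reasoned that two new sigma bonds and the new ring would outweigh the lost pi bonds. It expected the step to run steeply downhill.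

Now I need a convention. The level is ωB97M-V/def2-TZVP//B3LYP-D3(BJ)/def2-SVP in the gas phase, the energies are given in electronic energy and a barrier is counted from the separated molecules, unless something else is named. The calculation gives a 23.9 kcal/mol barrier above the separated molecules, in electronic energy at ωB97M-V/def2-TZVP//B3LYP-D3(BJ)/def2-SVP in the gas phase. The blind forecast of 20.0 kcal/mol for the barrier in electronic energy above the separated molecules at ωB97M-V/def2-TZVP//B3LYP-D3(BJ)/def2-SVP in the gas phase turned out 3.9 kcal/mol too low.

I walk through the kinds of energy. Zero-point energy brings a 24.3 kcal/mol barrier above the separated molecules, in electronic energy with zero-point energy at ωB97M-V/def2-TZVP//B3LYP-D3(BJ)/def2-SVP in the gas phase. Enthalpy brings a 24.0 kcal/mol barrier above the separated molecules, in enthalpy at ωB97M-V/def2-TZVP//B3LYP-D3(BJ)/def2-SVP in the gas phase. The free energy of activation is the difference in Gibbs free energy between the saddle point and the separated molecules, at a chosen temperature and standard state. The harmonic treatment yields a 36.4 kcal/mol barrier above the separated molecules, in free energy (harmonic, 1 atm) at ωB97M-V/def2-TZVP//B3LYP-D3(BJ)/def2-SVP in the gas phase. Treating the low modes yields a 37.3 kcal/mol barrier above the separated molecules, in free energy (low modes after Grimme, 1 atm) at ωB97M-V/def2-TZVP//B3LYP-D3(BJ)/def2-SVP in the gas phase. A change of standard state yields a 34.5 kcal/mol barrier above the separated molecules, in free energy (harmonic, 1 M) at ωB97M-V/def2-TZVP//B3LYP-D3(BJ)/def2-SVP in the gas phase. The same change on the low-mode value yields a 35.4 kcal/mol barrier above the separated molecules, in free energy (low modes after Grimme, 1 M) at ωB97M-V/def2-TZVP//B3LYP-D3(BJ)/def2-SVP in the gas phase.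

I keep the geometries and swap the method. Keeping the structures of the saddle point and of the minima on both sides as B3LYP-D3(BJ)/def2-SVP gave them, the barrier in electronic energy above the separated molecules in the gas phase is 16.3 kcal/mol at B3LYP-D3(BJ)/def2-SVP, 24.2 kcal/mol at M06-2X/6-311+G(d,p), 27.0 kcal/mol at M06-2X/def2-TZVP, 20.7 kcal/mol at PBE0-D3(BJ)/def2-TZVP and 23.9 kcal/mol at ωB97M-V/def2-TZVP. I take the shifts one at a time. With B3LYP-D3(BJ)/def2-SVP as the reference, M06-2X/6-311+G(d,p)//B3LYP-D3(BJ)/def2-SVP gives a barrier, counted from the separated molecules, that is 7.9 kcal/mol higher, in electronic energy in the gas phase. Next, with B3LYP-D3(BJ)/def2-SVP as the reference, M06-2X/def2-TZVP//B3LYP-D3(BJ)/def2-SVP gives a barrier, counted from the separated molecules, that is 10.7 kcal/mol higher, in electronic energy in the gas phase. Then, with B3LYP-D3(BJ)/def2-SVP as the reference, PBE0-D3(BJ)/def2-TZVP//B3LYP-D3(BJ)/def2-SVP gives a barrier, counted from the separated molecules, that is 4.4 kcal/mol higher, in electronic energy in the gas phase.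

Continuum solvent comes last. I take one solvent and two models. The barrier, counted from the separated molecules, rises by 2.5 kcal/mol on the way from the gas phase into a conductor-like polarizable continuum model of acetonitrile, at B3LYP-D3(BJ)/def2-SVP, in electronic energy. Then, the barrier, counted from the separated molecules, rises by 1.4 kcal/mol on the way from the gas phase into the SMD (solvation model based on density) continuum model of acetonitrile, at B3LYP-D3(BJ)/def2-SVP, in electronic energy. The second solvent gets the same pair. The barrier, counted from the separated molecules, rises by 1.5 kcal/mol on the way from the gas phase into a conductor-like polarizable continuum model of toluene, at B3LYP-D3(BJ)/def2-SVP, in electronic energy. Finally, the barrier, counted from the separated molecules, moves by 0.1 kcal/mol on the way from the gas phase into the SMD (solvation model based on density) continuum model of toluene, at B3LYP-D3(BJ)/def2-SVP, in electronic energy: the two values count as about the same.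

Where does the step lead? The path closes with a -70.5 kcal/mol reaction energy between the minima at the two ends of the path, in electronic energy at ωB97M-V/def2-TZVP//B3LYP-D3(BJ)/def2-SVP in the gas phase. The geometry's own method gives a -68.0 kcal/mol reaction energy between the minima at the two ends of the path, in electronic energy at B3LYP-D3(BJ)/def2-SVP in the gas phase. I also have a -75.4 kcal/mol reaction energy between the separate, relaxed molecules of the two sides, in electronic energy at ωB97M-V/def2-TZVP//B3LYP-D3(BJ)/def2-SVP in the gas phase. The blind forecast of -65.0 kcal/mol for the reaction energy in electronic energy between the separate, relaxed molecules of the two sides at ωB97M-V/def2-TZVP//B3LYP-D3(BJ)/def2-SVP in the gas phase turned out 10.4 kcal/mol too high.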